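Groups first, on the drawing `CC(C)[C@@H]1[C@H](C)[C@@H:9]2[CH:8]=[CH:1][C@H:6]1[N:3]=[N:4]2>>CC(C)[C@@H]1[C@H](C)[CH:9]=[CH:8][CH:1]=[CH:6]1.[N:4]#[N:3]`: neither C9 nor C6 carries a substituent, and each holds one hydrogen. The ring carbon next to C6 bears the isopropyl group, the ring carbon next to C9 bears the methyl group, and those two carbons are bonded to each other. C6 is bonded to N3 and C9 to N4, and a double bond joins N3 and N4. C8 and C1 are also joined by a double bond. The carbon ring of the reactant has six atoms.

Two bonds break, C9-N4 and N3-C6. N4-N3 becomes the triple bond of dinitrogen, C9-C8 and C6-C1 each gain double-bond character, and C1-C8 drops to a single bond. What stays behind is the six-carbon ring with two double bonds.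

The step drawn here, read from left to right, is a retro-Diels-Alder loss of dinitrogen from the bicyclic adduct of an azine and an alkene.

The forecaster reasoned that losing very stable dinitrogen should release much energy, so the transition state should come early. The forecaster thought the cyclic array of six electrons would give one closed-shell transition state with no radical intermediate, so the path should run in one stage. The forecaster argued that these two features should keep the barrier low. The forecaster thought the isopropyl group next to C6 should let N3-C6 run ahead of C9-N4.

Now the path. What follows is electronic energy at B3LYP-D3(BJ)/def2-SVP in the gas phase, with each barrier counted from the minimum at the reactant end of the path, wherever nothing else is named. The bond orders are of Wiberg's kind, in the IAO basis.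

Where does the transition state lie? The transition state comes at 25% of the stretch of the path in which the bonds change. Look at C9-N4 and N3-C6 there: the point at 25% of the stretch of the path in which the bonds change has an electronic energy at B3LYP-D3(BJ)/def2-SVP in the gas phase of 7.1 kcal/mol above the minimum at the reactant end of the path, with 1.82 Å for C9-N4 (bond order 0.59), 1.83 Å for N3-C6 (0.58). For the height of this point, the calculation gives a barrier that comes to 10.4 kcal/mol above the minimum at the reactant end of the path, in electronic energy at ωB97M-V/def2-TZVP//B3LYP-D3(BJ)/def2-SVP in the gas phase. Next to it stands a barrier that comes to 7.1 kcal/mol above the minimum at the reactant end of the path, in electronic energy at B3LYP-D3(BJ)/def2-SVP in the gas phase. The blind forecast of 22.0 kcal/mol for the barrier in electronic energy above the minimum at the reactant end of the path at B3LYP-D3(BJ)/def2-SVP in the gas phase proved 14.9 kcal/mol too high.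

Do C9-N4 and N3-C6 change one after the other, or together? The blind forecast that N3-C6 would change before C9-N4 along the path does not hold: along the path N3-C6 and C9-N4 change together. Checking each bond in turn, C9-N4 reaches half of its change at 33% of the stretch of the path in which the bonds change, and N3-C6 reaches half of its change at 33% of that stretch. The blind forecast that the transition state would be early holds: judged by how far the bond changes have come at the transition state, 37% on average (under 40% early, over 60% late), the transition state is early; the per cent of the stretch says where it lies on the way, which is another measure. As for the profile as a whole, the blind forecast that the path would run in one stage holds: the path runs in one stage.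

Next stop, C9-N4 and N3-C6 again: the point at 98% of the stretch of the path in which the bonds change has an electronic energy at B3LYP-D3(BJ)/def2-SVP in the gas phase of 22.8 kcal/mol below the minimum at the reactant end of the path, with 2.54 Å for C9-N4 (bond order 0.05), 2.52 Å for N3-C6 (0.05). From the point at 98% of that stretch the energy has 16.1 kcal/mol yet to fall to the minimum at the product end of the path. The calculation finds a -38.9 kcal/mol reaction energy between the minima at the two ends of the path, in electronic energy at B3LYP-D3(BJ)/def2-SVP in the gas phase.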